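In the step `c1ccc(C[NH2+:9][BH3-:3])cc1.C[N:5]=[CH2:1]>>c1ccc(C[NH:9][BH2:3])cc1.C[NH:5][CH3:1]`, which bonds are new on the product side, which are gone, and between which named atoms?

N9 carries a benzyl group, the boron atom B3, the hydrogen H9 and one further hydrogen, and it bears a positive formal charge. B3 carries H3 and two further hydrogens, and it bears a negative formal charge. In the other molecule, N5 carries a methyl group and a double bond to C1, and C1 is a methylene end. The step drawn here, read from left to right, is a transfer of two hydrogens from an amine borane to an imine.

Two bonds form: N5-H9 and C1-H3. Two bonds break: N9-H9 and B3-H3. H9 passes from N9 to N5, and H3 passes from B3 to C1. C1-N5 drops to a single bond. The imine becomes dimethylamine, `C[NH:5][CH3:1]`, in which N5 carries two methyl groups and the former H9, and C1 is one of those methyl groups, with the former H3 as its third hydrogen. The amine borane becomes the aminoborane `[BH2:3][NH:9]Cc1ccccc1`, with one hydrogen on N9 and two on B3, and neither of these atoms bears a formal charge.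

By reaction energy is meant the difference between the separate, relaxed molecules of the two sides; one set of geometries, optimised at B3LYP-D3(BJ)/def2-SVP, serves both levels; electronic energies in the gas phase are used throughout. This step's reaction energy is -29.2 kcal/mol at B3LYP-D3(BJ)/def2-SVP and -27.7 kcal/mol at B3LYP-D3(BJ)/def2-TZVP; that is a shift of +1.5 kcal/mol. Over 127 counted steps of this class, the median shift is +1.1 kcal/mol, with eight of ten between +0.5 kcal/mol and +1.8 kcal/mol; among those counted, this step lies inside that span. For a further step of this class, the class's rule gives its reaction energy at B3LYP-D3(BJ)/def2-TZVP as the one at B3LYP-D3(BJ)/def2-SVP plus 1.1 kcal/mol, with a margin of 0.7 kcal/mol (how far the span above reaches from its median); such a margin covers the move from one level to the other and says nothing of the error left at the second. Applied to this step, the rule turns -29.2 kcal/mol into -28.1 kcal/mol (plus 1.1 kcal/mol), where B3LYP-D3(BJ)/def2-TZVP gives -27.7 kcal/mol; the difference, 0.4 kcal/mol, is inside the margin.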